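The tert-butyl member: `CC(C)(C)[C:1]1=[CH:7][CH2:4]C[CH2:3]1>>CC(C)(C)[C:1]1=[CH:3]C[CH:4]=[CH:7]1.[H][H]`

The trifluoromethyl member: `FC(F)(F)[C:1]1=[CH:7][CH2:4]C[CH2:3]1>>FC(F)(F)[C:1]1=[CH:3]C[CH:4]=[CH:7]1.[H][H]`

Taken from left to right as drawn, the one reaction is a loss of dihydrogen from a five-membered ring (a 1,4-elimination across the ring) and so is the other.

In both the tert-butyl member and the trifluoromethyl member, the five-membered ring and the atom labels stay the same from one side to the other. On the left-hand side of each stands one ring compound with a single ring double bond, C7-C1. On the right-hand side stand a ring with two double bonds and a molecule of dihydrogen. Reading across, H4-H3 forms, C4-H4 breaks and C3-H3 breaks. In the ring, C4-C7 rises to a double bond, C1-C3 rises to a double bond, and C7-C1 drops to a single bond. The one group that changes is the substituent on C1: tert-butyl in one member, trifluoromethyl in the other. On both sides it sits on C1, a carbon whose ring bonds change. C3 is the ring neighbour of C1, and C4 lies two ring bonds from C1, through C7.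

Lower means more negative or less positive, and a lower member is named only where the two differ by more than 1.0 kcal/mol; one definition serves both members: right-hand side less left-hand side, taken between the separate, relaxed molecules of the two sides; the four numbers rest on the structures optimised at B3LYP-D3(BJ)/def2-SVP, on which the harmonic frequencies are computed at the same level; the level B3LYP-D3(BJ)/def2-SVP and the gas phase are common to the four reaction energies; free energy is meant at 298.15 K, with each molecule as an ideal gas at 1 atm; two product molecules have more free motion than the one reactant had, and only the free energy counts that gain of entropy.

For the reaction energy in electronic energy the calculation returns 32.4 kcal/mol for the tert-butyl member and 33.7 kcal/mol for the trifluoromethyl member; the two differ by 1.3 kcal/mol, with the tert-butyl member the lower.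

Taken in free energy, the reaction energy is 16.6 kcal/mol in the tert-butyl member's case and 17.8 kcal/mol in the trifluoromethyl member's, so that the tert-butyl member lies 1.2 kcal/mol lower.

The difference, the trifluoromethyl member's reaction energy less the tert-butyl member's, is what a formal exchange would cost or give: the trifluoromethyl member's reaction forwards together with the tert-butyl member's backwards.

Between electronic energy and free energy the shifts in reaction energy are -15.8 kcal/mol for the tert-butyl member, -15.9 kcal/mol for the trifluoromethyl member; with its sign, the difference is +1.3 kcal/mol before and +1.2 kcal/mol after the change, 0.1 kcal/mol apart.

From 178 reactions of this class 213 pairs were formed and counted: a pair's difference changes by a median of 0.2 kcal/mol, against 14.7 kcal/mol for a reaction energy alone, both as sizes; in eight pairs out of ten the change is 0.4 kcal/mol or less; of 88 pairs with a lower member in electronic energy, that member is still the lower in free energy in 74, the other one in none, and the call is too close in 14; this pair was itself counted.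

In the case of one more pair from this class, no correction is applied: the difference in electronic energy is taken over in free energy, and eight times out of ten that misses by 0.4 kcal/mol or less; in 74 of the 88 ranked pairs the lower member stays the same; one reaction energy alone shifts by 14.7 kcal/mol in the median, at least double the 0.2 kcal/mol of a difference; the accuracy of the harmonic treatment is not what these counts test.

Held against that rule, this pair's difference changes by 0.1 kcal/mol, within the rule's 0.4 kcal/mol; and the tert-butyl member keeps the lower reaction energy from electronic energy to free energy.

How often such an estimate holds was counted on some computed cases of the class; for further cases it may hold less often.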